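The reaction as drawn is `c1cc(/[C:7]([CH:11]=[CH2:4])=[CH:8]/[CH:5]=[CH:6]\[CH3:1])co1>>c1cc([C:7](=[CH:11]/[CH3:4])/[CH:8]=[CH:5]\[CH:6]=[CH2:1])co1`. On the left, C7 carries the furan ring and two carbon branches. One branch is a vinyl group, with C11 joined by a double bond to the terminal methylene carbon C4. The other branch starts with the double bond C8-C7, continues through the single bond C5-C8 to the double bond C6-C5, and ends at C1, a methyl group on C6. H1 is one of the three hydrogens on C1. Read along the skeleton, C1, C6, C5, C8, C7, C11 and C4 make a chain of seven carbons, and its two ends are the carbons that exchange H1. On the right, C4 is a methyl group on C11 and C1 is a terminal methylene carbon. H1-C1 breaks and H1-C4 forms. C6-C5, C8-C7 and C11-C4 each drop to a single bond. C1-C6, C5-C8 and C7-C11 each rise to a double bond. The furan ring stays on C7 and has no bond that changes in the drawing.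

As drawn, from left to right, this step is a [1,7]-sigmatropic hydrogen shift.

What remains open cannot be read off the drawing. How high is the barrier of this shift? From which starting point is it counted, and what number does a second starting point give? What happens to the number when the geometries stay and the level changes? And where does the step end in energy?

For all that comes next, energies are given in electronic energy at ωB97M-V/def2-TZVP//B3LYP-D3(BJ)/def2-SVP in the gas phase, unless something else is named, and a barrier is counted from the reactant at its lowest located minimum. On that footing, the saddle point stands at a 27.9 kcal/mol barrier in electronic energy above the reactant at its lowest located minimum at ωB97M-V/def2-TZVP//B3LYP-D3(BJ)/def2-SVP in the gas phase.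

A second starting point lies on the path itself, at the minimum reached on the reactant side of the saddle point. The same saddle point then carries a 23.5 kcal/mol barrier in electronic energy above the minimum at the reactant end of the path at ωB97M-V/def2-TZVP//B3LYP-D3(BJ)/def2-SVP in the gas phase.

Now the level of theory, with one set of structures throughout. The barrier in electronic energy above the reactant at its lowest located minimum in the gas phase, always with the saddle point and the minima on both sides as optimised at B3LYP-D3(BJ)/def2-SVP, comes to 21.8 kcal/mol at B3LYP-D3(BJ)/def2-SVP, 25.7 kcal/mol at M06-2X/6-311+G(d,p), 20.2 kcal/mol at PBE0-D3(BJ)/def2-SVP, 25.4 kcal/mol at ωB97X-D/6-311+G(d,p) and 27.9 kcal/mol at ωB97M-V/def2-TZVP. The level used for the geometries serves as the reference for the comparisons that come next. Beginning with one hybrid functional, set against B3LYP-D3(BJ)/def2-SVP, M06-2X/6-311+G(d,p)//B3LYP-D3(BJ)/def2-SVP raises the barrier, counted from the reactant at its lowest located minimum, by 3.9 kcal/mol, both in electronic energy in the gas phase. Next, set against B3LYP-D3(BJ)/def2-SVP, ωB97X-D/6-311+G(d,p)//B3LYP-D3(BJ)/def2-SVP raises the barrier, counted from the reactant at its lowest located minimum, by 3.6 kcal/mol, both in electronic energy in the gas phase. Last in this comparison, set against B3LYP-D3(BJ)/def2-SVP, PBE0-D3(BJ)/def2-SVP//B3LYP-D3(BJ)/def2-SVP lowers the barrier, counted from the reactant at its lowest located minimum, by 1.6 kcal/mol, both in electronic energy in the gas phase.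

Where, then, does the step lead? The step shows a -1.1 kcal/mol reaction energy in electronic energy between the minima at the two ends of the path at B3LYP-D3(BJ)/def2-SVP in the gas phase. The step also shows a -0.7 kcal/mol reaction energy in electronic energy between the minima at the two ends of the path at ωB97M-V/def2-TZVP//B3LYP-D3(BJ)/def2-SVP in the gas phase.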